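`O=[C:9]=[CH:1]Cl.Fc1cc(F)cc([CH:5]=[O:3])c1>>O=[C:9]1[C@@H:1](Cl)[C@@H:5](c2cc(F)cc(F)c2)[O:3]1`

`O=[C:9]=[CH:1]Cl.CCC[CH:5]=[O:3]>>CCC[C@@H:5]1[C@H:1](Cl)[C:9](=O)[O:3]1`

The two reactions shown share their class: either one, taken from left to right as drawn, is a [2+2] cycloaddition of a ketene with a carbonyl compound to a beta-lactone.

What stays the same in both reactions is the ketene on the left-hand side: chloroketene, with its chlorine on C1 and with C9 as its central carbon. Beside it stands an aldehyde: 3,5-difluorobenzaldehyde in the 3,5-difluorophenyl member, butanal in the propyl member. In each aldehyde, C5 is the carbonyl carbon and O3 its oxygen. On the right-hand side of each reaction stands one molecule, a beta-lactone. Its ring has four atoms. Two bonds form in both members: the new bond C1-C5 joins the chlorine-bearing carbon to the aldehyde carbon, and the new bond C9-O3 joins the central ketene carbon to the aldehyde oxygen. No pair of atoms comes apart. C1-C9 drops to a single bond, and C5-O3 drops to a single bond. The one group that is changed is the group on C5: a 3,5-difluorophenyl ring in the 3,5-difluorophenyl member, a propyl chain in the propyl member. It sits directly on an atom whose bonds change, on both sides: on the aldehyde carbon at the left, on the lactone ring carbon next to O3 at the right. The two fluorine atoms stand further off, on the aryl ring.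

The reaction energies compared come from the single level B3LYP-D3(BJ)/def2-SVP, for the gas phase; the four numbers rest on the structures optimised at B3LYP-D3(BJ)/def2-SVP, on which the harmonic frequencies are computed at the same level; both reaction energies are defined alike: the difference between the separate, relaxed molecules of the two sides, with the left-hand side subtracted; reaction energies are ranked with their signs, the more negative being the lower, and not ranked at 1.0 kcal/mol or less apart; a molecule's zero-point-corrected energy takes in, beside the electronic energy, the energy that its harmonic vibrations keep at absolute zero.

The 3,5-difluorophenyl member has a reaction energy of -33.3 kcal/mol in electronic energy, the propyl member one of -37.7 kcal/mol; the two differ by 4.4 kcal/mol, with the propyl member the lower.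

The reaction energies in the zero-point-corrected energy are -29.1 kcal/mol (the 3,5-difluorophenyl member) and -32.6 kcal/mol (the propyl member); the propyl member's reaction energy is the lower of the two, by 3.5 kcal/mol.

The propyl member's reaction energy less the 3,5-difluorophenyl member's equals the energy of an exchange on paper, in which the propyl member's reaction runs forwards and the 3,5-difluorophenyl member's backwards.

From electronic energy to the zero-point-corrected energy, +4.2 kcal/mol is the shift of the 3,5-difluorophenyl member's reaction energy and +5.1 kcal/mol that of the propyl member's; the difference reads -4.4 kcal/mol in electronic energy and -3.5 kcal/mol in the zero-point-corrected energy and so changes by 0.9 kcal/mol.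

Within the class (461 counted pairs from 357 reactions), 0.2 kcal/mol is the median size of a difference's change, 4.8 kcal/mol that of a reaction energy's shift; in eight pairs out of ten the change is 0.4 kcal/mol or less; ranking is possible in electronic energy for 393 pairs: in the zero-point-corrected energy the ranking comes out the same in 388, opposite in none, too close to call in 5; the pairs counted for the class include this pair.

Given a further pair from this class, take the difference as it stands in electronic energy and use that value in the zero-point-corrected energy: eight pairs out of ten stay within 0.4 kcal/mol; the ranking is kept in 388 of 393 ranked pairs; one reaction energy alone shifts by 4.8 kcal/mol in the median, at least double the 0.2 kcal/mol of a difference; whether the harmonic treatment is right in itself, these counts do not say.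

In this pair the difference changes by 0.9 kcal/mol, outside the rule's 0.4 kcal/mol; in electronic energy as in the zero-point-corrected energy, the lower reaction energy belongs to the propyl member.

How often such an estimate holds was counted on some computed cases of the class; for further cases it may hold less often.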